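Notes to self, starting from the drawn reactant, `COC(=O)[C@H:1]1O[CH2:7][CH:8]=[CH:6]1`. The ester group sits directly on C1, and C1 also carries H1, the ring oxygen and C6. The ring oxygen is bonded to C7 as well, so C1 and C7 are the two ring carbons flanking the oxygen. C7 is a methylene carbon: it holds H7 and a second hydrogen. The ring has five atoms, four carbons and one oxygen. Its one carbon-carbon double bond joins C6 and C8, with C6 bonded to C1 and C8 bonded to C7.

Whole step as drawn: `COC(=O)[C@H:1]1O[CH2:7][CH:8]=[CH:6]1>>COC(=O)[c:1]1o[cH:7][cH:8][cH:6]1.[H][H]`. One molecule goes in and two come out: `COC(=O)[c:1]1[cH:6][cH:8][cH:7]o1`, with the ester group still on C1, and dihydrogen, `[H][H]`. Nothing else takes part.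

Now the bookkeeping. H1 comes off C1 and H7 comes off C7, and the two leave as one molecule. So H1-C1 breaks, C7-H7 breaks and H1-H7 forms: two bonds break and one forms. The ring carbons then rearrange their double bonds. C1-C6 rises to a double bond, C8-C7 rises to a double bond, and C6-C8 drops to a single bond. Of the five hydrogens on the ring carbons, three stay, one each on C6, C7 and C8. C1 ends up with no hydrogen, bonded to the ester carbon, the ring oxygen and C6. The ring stays whole, with both of its carbon-oxygen bonds in place, and no bond of the ester group changes.

So, how high is the barrier to this loss of dihydrogen from the ring?

Each number in a solvent rests on single points at the gas-phase geometries, in electronic energy at B3LYP-D3(BJ)/def2-SVP, and is set against the gas phase; the barrier is counted from the minimum at the reactant end of the path; up to 0.5 kcal/mol counts as about the same. For this step the calculation arrives at a barrier of 49.8 kcal/mol in the gas phase. With the conductor-like model, acetonitrile raises the barrier by 0.6 kcal/mol; toluene raises it by 0.4 kcal/mol: the second counts as about the same as in the gas phase. With SMD, acetonitrile raises the barrier by 0.7 kcal/mol; toluene raises it by 0.6 kcal/mol. Which of the two continuum models is used, the conductor-like one or SMD, moves the barrier by no more than 0.5 kcal/mol for either solvent. By charge is meant the IAO charge. The named atoms are the ring carbons C1, C6, C7 and C8 with the hydrogens H1 and H7: H1-C1 and C7-H7 break, H1-H7 forms, C1-C6 and C8-C7 rise to double bonds, and C6-C8 drops to a single bond. Signs aside, the named atoms bear 0.19 e less charge at the transition state than at the reactant end of the path. Of every 100 steps computed alike whose named atoms bear over 0.10 e less charge, signs aside, at the transition state, acetonitrile in the conductor-like model lowers the barrier in 30, leaves it about the same in 35 and raises it in 35: this step is one of the 35 with the higher barrier; in SMD acetonitrile raises this step's barrier.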